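The reactant `[H]/[N:6]=[NH+:2]/[C-:7](C)C(C)C` is an open chain of three reacting atoms. C7 carries a formal negative charge, a methyl group and an isopropyl group. Its neighbour N2 carries a formal positive charge and one hydrogen, and is drawn with a double bond to the terminal N6, which bears one hydrogen as well.

The product `CC(C)[C:7]1(C)[NH:6][NH:2]1` is a ring of three atoms as drawn, made of the carbon and the two nitrogens. The methyl and the isopropyl group still sit on C7, each nitrogen keeps its hydrogen, and the formal charges are gone.

What must happen between these two drawings? The ends of the chain are joined: C7-N6 forms. N2-N6 drops to a single bond. No hydrogen moves and no bond is broken. At the transition state the reacting atoms form a ring of three atoms.

Three things remain open. Where on the way does the transition state lie? Does the bonding change in one go or in separate stages? And how high is the climb?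

A word on terms is needed for the walk along the path: by bond order is meant the Wiberg bond order in the IAO basis, by charge the IAO charge. For the energies, barriers are counted from the minimum at the reactant end of the path; unless something else is named they are given in electronic energy, in the gas phase, at B3LYP-D3(BJ)/def2-SVP.

Where does the top of the path stand? In the calculation, the transition state comes at 28% of the stretch of the path in which the bonds change. Judged by how far the bond changes have come, the transition state is early.

How high is that top? The optimised saddle point has a barrier in electronic energy above the minimum at the reactant end of the path at B3LYP-D3(BJ)/def2-SVP in the gas phase that comes to 41.2 kcal/mol. A single-point energy on the same geometry yields a barrier in electronic energy above the minimum at the reactant end of the path at ωB97M-V/def2-TZVP//B3LYP-D3(BJ)/def2-SVP in the gas phase that comes to 38.4 kcal/mol.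

Is the change of bonding split into parts? On this question, along the path the bonds change in one stage.

The thing to watch beyond the saddle point is the distance between the two ends of the chain, C7 and N6, and the bond order that goes with it. How far has the closing bond come on the product side of the top? As a marker, C7-N6 is half changed at 45% of the stretch of the path in which the bonds change. At a point next to that marker, 48% into the stretch of the path in which the bonds change, the electronic energy at B3LYP-D3(BJ)/def2-SVP in the gas phase stands at 36.5 kcal/mol above the minimum at the reactant end of the path; C7-N6 is 1.96 Å long (bond order 0.70).

What is left to look at is the end of the stretch, where the ring of the product is the reference for the same pair of atoms. How long is the new bond there, and what energy remains? By the computed path, 97% into that stretch the energy stands at 5.8 kcal/mol; C7-N6 is 1.57 Å long (bond order 0.93).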